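The diene `c1ccc(S[C:5]([CH:4]=[CH2:8])=[CH2:7])cc1` has four carbons in a row: C7, C5, C4 and C8. The phenylthio group stands on C5, C4 carries hydrogen, and C7 and C8 are methylene ends. C7 is bonded to C5, the carbon that bears sulfur, while C8 is bonded to C4. The aldehyde `FC[CH:2]=[O:6]` has its carbonyl carbon C2 doubly bonded to O6, and C2 carries the fluoromethyl group.

Which end of the diene meets which end of the carbonyl group? On the para paths C8-C2 and C7-O6 form, as drawn in `c1ccc(S[C:5]([CH:4]=[CH2:8])=[CH2:7])cc1.FC[CH:2]=[O:6]>>FC[C@H:2]1[CH2:8][CH:4]=[C:5](Sc2ccccc2)[CH2:7][O:6]1`. On the meta paths C7-C2 and C8-O6 form, as drawn in `c1ccc(S[C:5]([CH:4]=[CH2:8])=[CH2:7])cc1.FC[CH:2]=[O:6]>>FC[C@@H:2]1[CH2:7][C:5](Sc2ccccc2)=[CH:4][CH2:8][O:6]1`. Each of these two bond choices goes by two names: exo para and endo para, exo meta and endo meta. Either way the product is a six-membered ring holding O6 and the carbons C2, C4, C5, C7 and C8. C4-C5 rises to a double bond, and C5-C7, C8-C4 and C2-O6 each drop to a single bond.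

What would one expect from these structures? The forecaster reasoned that sulfur would push electron density onto C7. It reasoned that C2 would seek that carbon and that O6 would close onto C8. The forecaster expected that the meta paths would lie clearly below the para paths. It judged that an endo approach on the meta side would bring the fluoromethyl group close to the sulfur substituent and would be penalized. The forecaster expected that exo meta would have the lowest barrier, with endo meta just above it. On the para side C8 would have a neighbour carrying only hydrogen, and the forecaster reasoned that a weak attraction of the endo fluoromethyl group could tip the balance. It expected that endo para would come third and exo para last.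

The setting, unless another is named: electronic energy, ωB97M-V/def2-TZVP//B3LYP-D3(BJ)/def2-SVP, the gas phase, with a barrier measured from the separated molecules. The blind forecast that the barriers would rise in the order the exo meta path, the endo meta path, the endo para path and the exo para path does not hold: in rising order of the barrier in electronic energy above the separated molecules at ωB97M-V/def2-TZVP//B3LYP-D3(BJ)/def2-SVP in the gas phase: the endo meta path, 17.8 kcal/mol; the exo meta path, 20.3 kcal/mol; the endo para path, 21.9 kcal/mol, and the exo para path, 21.9 kcal/mol, about the same.

How do the two meta paths compare? The barrier in electronic energy above the separated molecules at ωB97M-V/def2-TZVP//B3LYP-D3(BJ)/def2-SVP in the gas phase of the exo meta path lies 2.5 kcal/mol above that of the endo meta path. The endo meta path is favoured over the exo meta path, of the paths computed.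

And across the fork? The barrier in electronic energy above the separated molecules at ωB97M-V/def2-TZVP//B3LYP-D3(BJ)/def2-SVP in the gas phase of the endo meta path lies 4.1 kcal/mol below that of the endo para path. The barrier in electronic energy above the separated molecules at ωB97M-V/def2-TZVP//B3LYP-D3(BJ)/def2-SVP in the gas phase of the endo meta path lies 4.1 kcal/mol below that of the exo para path. The four barriers span a range of 4.1 kcal/mol between the lowest and the highest value of the barrier in electronic energy above the separated molecules at ωB97M-V/def2-TZVP//B3LYP-D3(BJ)/def2-SVP in the gas phase in the series.

What do the ring products themselves come to? In rising order of the reaction energy in electronic energy between the separate, relaxed molecules of the two sides at ωB97M-V/def2-TZVP//B3LYP-D3(BJ)/def2-SVP in the gas phase: the endo meta path, -31.7 kcal/mol, and the exo meta path, -31.7 kcal/mol, and the endo para path, -30.9 kcal/mol, and the exo para path, -30.9 kcal/mol, about the same.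

What sets the four transition states apart? In each of them the reacting atoms form a ring of six atoms. The bond orders are of Wiberg's kind, in the IAO basis, at B3LYP-D3(BJ)/def2-SVP. The transition state is central in all four paths.

Take the endo meta transition state, with C7-C2 and C8-O6 forming. C7-C2 has made 51% of its change in bond order at the transition state of the endo meta path, and C8-O6 has made 29% of its change in bond order. At the transition state of the endo meta path, C8-O6 is less advanced than C7-C2.

The exo meta transition state has C7-C2 and C8-O6 forming as well. C7-C2 has made 53% of its change in bond order at the transition state of the exo meta path, and C8-O6 has made 28% of its change in bond order. At the transition state of the exo meta path, C7-C2 is further along than C8-O6.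

For the para pair the forming bonds are C8-C2 and C7-O6. C8-C2 has made 46% of its change in bond order at the transition state of the endo para path, and C7-O6 has made 36% of its change in bond order. C8-C2 has made 47% of its change in bond order at the transition state of the exo para path, and C7-O6 has made 36% of its change in bond order.

How even is each pair of forming bonds? In rising order of the synchronicity at the transition state: the exo meta path, 0.69, and the endo meta path, 0.73, about the same; the endo para path, 0.87, and the exo para path, 0.87, about the same.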